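Which bonds have to be made and broken in `C=CC[N:6]=[N+:9]=[N-:3].CN(C)[CH:5]=[CH2:1]>>C=CC[N:6]1[N:9]=[N:3][C@H:5](N(C)C)[CH2:1]1`? Look at the labels with me. Two bonds form, N6-C1 and N3-C5, and no bond breaks outright. N6-N9 drops to a single bond, and C1-C5 drops to a single bond. What about N9-N3? You see it drawn double in the azide and double again in the product, so the drawings alone show you no change there.

Now walk along the azide, `C=CC[N:6]=[N+:9]=[N-:3]`. N6 carries the allyl group, N9 stands in the middle with a formal positive charge, and N3 at the end bears a formal negative charge. And the other molecule, `[CH2:1]=[CH:5]N(C)C`? C5 carries the dimethylamino group, and C1 is the methylene end of the double bond.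

Which end meets which? The drawn product, `C=CC[N:6]1[CH2:1][C@@H:5](N(C)C)[N:3]=[N:9]1`, tells you: N6 is joined to the methylene C1, and N3 is joined to C5, the carbon with the dimethylamino group. Count round the ring as drawn: N6, N9, N3, C5, C1 and back to N6, five atoms. At the saddle point the reacting atoms form a ring of five atoms as well. Where have the formal charges gone? Every atom of the product is drawn neutral. C5 now has four single bonds, to hydrogen, N3, C1 and the amino nitrogen, and it is a stereocentre, drawn as one of its two mirror forms. What stays as it was? The carbon-carbon double bond of the allyl group is the same on both sides, a spectator in this step.

How high is the barrier on the way to that ring?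

Energies are electronic, at B3LYP-D3(BJ)/def2-SVP; the barrier is counted from the complex of the two partners; each number in a solvent rests on single points at the gas-phase geometries and is set against the gas phase; 0.5 kcal/mol or less counts as about the same. The calculation finds a barrier of 23.0 kcal/mol in the gas phase for this step. In the conductor-like model acetonitrile lowers the barrier by 0.1 kcal/mol and toluene leaves it unchanged to the tenth of a kcal/mol: both count as about the same as in the gas phase. In SMD acetonitrile lowers the barrier by 0.6 kcal/mol and toluene lowers it by 0.6 kcal/mol. For toluene SMD leaves the barrier 0.6 kcal/mol below the conductor-like model's, the larger of the two gaps between the models. The charges are IAO charges. The labelled atoms are the azide nitrogens N6, N9 and N3 and the alkene carbons C1 and C5, where N6-C1 and N3-C5 form and where N6-N9 and C1-C5 each drop to a single bond. At the transition state the labelled atoms bear 0.36 e less charge, signs aside, than at the reactant end of the path. Take 100 steps computed alike whose labelled atoms bear over 0.10 e less charge, signs aside, at the transition state: acetonitrile in the conductor-like model lowers the barrier in 31 of them, leaves it about the same in 37 and raises it in 32; this step is among the 37 with about the same barrier; in SMD acetonitrile lowers this step's barrier.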